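Take the step as drawn: `O=C[C:9]#[N+:1][S-:3].C=CC(=O)[CH:6]=[CH2:7]>>C=CC(=O)[C@@H:6]1[C:9](C=O)=[N:1][S:3][CH2:7]1`. The step drawn here, read from left to right, is a 1,3-dipolar cycloaddition of a nitrile sulfide to an alkene. What sits at the reacting atoms? In the nitrile sulfide `O=C[C:9]#[N+:1][S-:3]`, C9 carries a formyl group and is triple-bonded to N1, which bears the formal plus charge, while S3, attached to N1, bears the formal minus charge. And the alkene? `C=CC(=O)[CH:6]=[CH2:7]` is a ketone with a vinyl group on each side of its carbonyl. C6 is the vinyl carbon attached to the carbonyl carbon and carries one hydrogen; C7 is the terminal methylene end of the same vinyl group. What do you find on the product side? The molecule `C=CC(=O)[C@H:6]1[CH2:7][S:3][N:1]=[C:9]1C=O` is a five-membered ring of one sulfur, one nitrogen and three carbons. C9-C6 is a new bond, and S3-C7 is a new bond. No drawn bond breaks. C6-C7 drops to a single bond, and C9-N1, triple in the nitrile sulfide, is drawn double in the ring. The formal charges on N1 and S3 are gone. C6 now bears hydrogen, the ketone carbonyl, C9 and C7, and it is drawn as a stereocentre of one configuration. Only the level of the energy changes: the geometries are those of B3LYP-D3(BJ)/def2-SVP; all energies are electronic energies in the gas phase; reaction energies are differences between the separate, relaxed molecules of the two sides. For this step the calculation gives a reaction energy of -50.5 kcal/mol at B3LYP-D3(BJ)/def2-SVP and of -59.0 kcal/mol at ωB97M-V/def2-TZVP; that is a shift of -8.5 kcal/mol. In this class, with 792 steps counted, the median shift is -7.6 kcal/mol, with eight of ten between -9.4 kcal/mol and -6.3 kcal/mol; this step is among those counted and lies inside that span. As to a further step of the class, its reaction energy at B3LYP-D3(BJ)/def2-SVP less 7.6 kcal/mol stands for the one at ωB97M-V/def2-TZVP, usually to within 1.8 kcal/mol (how far the span above reaches from its median); what the margin covers is the shift's spread among the counted steps, not the error of either level. Worked on this step, -50.5 kcal/mol less 7.6 kcal/mol makes -58.1 kcal/mol; the value computed at ωB97M-V/def2-TZVP is -59.0 kcal/mol, a gap of 0.9 kcal/mol, inside the margin.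

How often such an estimate holds was counted on some computed cases of the class; for further cases it may hold less often.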